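I start with what is drawn. The reactant is `C/C=C(\C)C#CN`, with labels `C/[CH:3]=[C:8](\C)[C:1]#[C:6][NH2:7]`. C3 is an alkene carbon that carries a hydrogen and a methyl group. Its partner C8 carries the other methyl group and is joined to C1. C1 is triply bonded to C6, and C6 bears the amino nitrogen N7. The product is `C[CH:3]1[C:1]([C-:6]=[NH2+:7])=[C:8]1C`. I compare the two drawings. C3-C1 forms. C3, C8 and C1 are then mutually bonded, so a ring of three atoms closes. C8-C3 drops to a single bond. C8-C1 rises to a double bond. C1-C6 drops to a single bond. N7-C6 rises to a double bond. The drawing puts a negative formal charge on C6 and a positive one on N7.

What would one expect from that alone? The forecaster reasoned that closing a small unsaturated ring should be costly. It reasoned that separating charge with nothing around to stabilise it should be costly as well. The forecaster concluded that the product should lie high above the reactant, so the barrier should be very high. From that same argument the forecaster expected a late transition state. It pictured one smooth stage and expected no plateau on the way.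

Now I walk the path. I need conventions before any number: unless something else is named, an energy here is an electronic energy at B3LYP-D3(BJ)/def2-SVP in the gas phase, and a barrier is counted from the minimum at the reactant end of the path. Also, bond orders are Wiberg bond orders in the IAO basis.

I watch the gap between C3 and C1, the one bond that is new. The calculation gives the start of the stretch like this: at 2% of the stretch of the path in which the bonds change the electronic energy at B3LYP-D3(BJ)/def2-SVP in the gas phase is 20.3 kcal/mol above the minimum at the reactant end of the path, with C3-C1 at 2.26 Å (bond order 0.06).

Next question: where does the top lie? In the calculation the transition state comes at 69% of the stretch of the path in which the bonds change. I look at the new bond there, and the calculation has it that at 69% of the stretch of the path in which the bonds change the electronic energy at B3LYP-D3(BJ)/def2-SVP in the gas phase is 46.5 kcal/mol above the minimum at the reactant end of the path, with C3-C1 at 1.85 Å (bond order 0.53). How far along is the point at which the ring bond is halfway? The calculation says that C3-C1 is half changed at 63% of the stretch of the path in which the bonds change.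

How high is the top, then? The calculation gives a barrier of 46.5 kcal/mol in electronic energy above the minimum at the reactant end of the path at B3LYP-D3(BJ)/def2-SVP in the gas phase. On the same geometry it gives a barrier of 48.7 kcal/mol in electronic energy above the minimum at the reactant end of the path at ωB97M-V/def2-TZVP//B3LYP-D3(BJ)/def2-SVP in the gas phase.

I go on to the product end and look at the ring bond once again. The calculation finds that at 100% of the stretch of the path in which the bonds change the electronic energy at B3LYP-D3(BJ)/def2-SVP in the gas phase is 40.6 kcal/mol above the minimum at the reactant end of the path, with C3-C1 at 1.58 Å (bond order 0.83).

Now I settle the accounts, one by one. On the height: the blind forecast of 55.0 kcal/mol for the barrier in electronic energy above the minimum at the reactant end of the path at B3LYP-D3(BJ)/def2-SVP in the gas phase came out 8.5 kcal/mol too high. On the place of the top: the blind forecast that the transition state would be late does not hold: judged by how far the bond changes have come, the transition state is central. On the shape of the path: the forecast that the path would run in one stage holds: the path has a single stage.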